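Student: How close can somebody come to the barrier and the transition-state geometry of this cycloaddition from the drawn structures alone?

Tutor: Let us begin with what the forecaster could see. It had the two drawn reactants, the product, the list of bonds that change, and the level and medium it was asked about. It had no energy, no length and no bond order from the calculation. The reaction is `C[N-:8][N+:6]#[C:9]C(F)(F)F.C[C:5]#[C:2]CO>>C[n:8]1[n:6][c:9](C(F)(F)F)[c:2](CO)[c:5]1C`, and partner A is `C[N-:8][N+:6]#[C:9]C(F)(F)F`, which bears N6, N8 and C9, and partner B is `C[C:5]#[C:2]CO`, which bears C2 and C5. As drawn, N8 carries a formal negative charge and a methyl group, N6 carries a formal positive charge, and C9 carries the trifluoromethyl group. On the alkyne, C2 bears the hydroxymethyl group and C5 a methyl group. C9-C2 forms and N8-C5 forms, so a ring closes, and the reacting atoms make a ring of five atoms at the transition state.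

Now the reasoning. The forecaster thought that the trifluoromethyl group would make C9 the electrophilic end of the dipole. It reasoned that N8 would keep much of its negative charge and would bond with less eagerness. To the forecaster the two substituents on the alkyne were both weak, so it expected the dipole to decide how unequal the two forming bonds would be. C9-C2 was therefore expected to be the shorter of the two contacts at the transition state. The forecaster judged the reaction to be strongly exothermic, so the transition state should come early. On the barrier, the forecaster argued that this dipole should be especially reactive, that an alkyne should react less readily than an alkene, and that tightening the complex of the two molecules should carry a cost of its own.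

Then comes the optimised saddle point. Its carbon-carbon contact shows C9-C2 at 2.34 Å at the transition state, and the forecast of 2.20 Å for C9-C2 was 0.14 Å too short, which counts as a hit. The nitrogen-carbon contact in the same structure has N8-C5 at 2.48 Å. The forecast of 2.42 Å for N8-C5 was 0.06 Å too short, which counts as a hit.

How far have these bonds come by then? One convention is needed here: charges are IAO charges and bond orders are Wiberg bond orders in the IAO basis, at B3LYP-D3(BJ)/def2-SVP. With that said, the bond order of C9-C2 at the transition state, 0.21, and that of N8-C5, 0.17, are about the same. Counted as progress, the two forming bonds have made 15% of their change in bond order on average at the transition state. On the position of the saddle point along the path, the blind forecast that the transition state would be early holds: this is an early transition state.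

The energy remains, and it needs its convention too: what follows is free energy (low modes after Grimme, 1 atm) at M06-2X/def2-TZVP on geometries from B3LYP-D3(BJ)/def2-SVP in the gas phase wherever nothing else is named, with each barrier counted from the complex of the two partners. The climb to the saddle point comes out as a barrier in free energy (low modes after Grimme, 1 atm) above the complex of the two partners at M06-2X/def2-TZVP//B3LYP-D3(BJ)/def2-SVP in the gas phase that comes to 15.7 kcal/mol. For that quantity, the blind forecast of 16.0 kcal/mol for the barrier in free energy (low modes after Grimme, 1 atm) above the complex of the two partners at M06-2X/def2-TZVP//B3LYP-D3(BJ)/def2-SVP in the gas phase was 0.3 kcal/mol too high, which counts as a hit.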